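The reactant `O=[c:7]1[o:8][cH:9]n[nH:3]1` is a five-membered ring. C7 carries an oxygen atom outside the ring and is joined inside the ring to the oxygen O8 and to the nitrogen N3, which bears a hydrogen. O8 is joined on its other side to C9, a carbon with one hydrogen, and an unlabelled nitrogen links C9 to N3. In the reactant N3 and C9 are therefore both neighbours of that nitrogen and have no bond to each other. The products are carbon dioxide, `O=[C:7]=[O:8]`, and a three-membered ring, `N1=[CH:9][NH:3]1`. To get there, C9-O8 breaks, N3-C7 breaks, and N3-C9 forms. The reacting atoms N3, C7, O8 and C9 make up a ring of four atoms at the transition state.

From the structures alone a forecaster expected a strongly unfavourable step. It reasoned that the stability of carbon dioxide could not pay for the small ring left behind, and it therefore expected a late transition state. The forecaster argued that the five-membered ring would have to open before N3 could reach C9. It thought that N3-C7 would lengthen at the start, that C9-O8 would give way more reluctantly, and that N3-C9 would appear only at the end. The forecaster pictured a path in two stages, with ring opening and then closure of the small ring. Because two ring bonds are lost, the forecaster expected a very high barrier.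

Two conventions are needed to follow the path. For the energies, energies are given in electronic energy at B3LYP-D3(BJ)/def2-SVP in the gas phase, unless something else is named, and a barrier is counted from the minimum at the reactant end of the path. For the bonds, by bond order is meant the Wiberg bond order in the IAO basis, by charge the IAO charge.

What to look at from the reactant end is the distance between N3 and C9, set beside the two ring bonds that must go. In the calculation, at 20% of the stretch of the path in which the bonds change the electronic energy at B3LYP-D3(BJ)/def2-SVP in the gas phase is 92.4 kcal/mol above the minimum at the reactant end of the path, with N3-C9 at 1.70 Å (bond order 0.54), C9-O8 at 1.56 Å (0.69), N3-C7 at 1.44 Å (0.93). This point is also the top of the path: the transition state comes at 20% of the stretch of the path in which the bonds change. On the place of the saddle point, the blind forecast that the transition state would be late does not hold: judged by how far the bond changes have come, the transition state is early. The optimised saddle point stands for a barrier in electronic energy above the minimum at the reactant end of the path at B3LYP-D3(BJ)/def2-SVP in the gas phase that comes to 92.4 kcal/mol. A single-point energy on the same geometries yields a barrier in electronic energy above the minimum at the reactant end of the path at ωB97M-V/def2-TZVP//B3LYP-D3(BJ)/def2-SVP in the gas phase that comes to 87.5 kcal/mol. As for the height, the blind forecast of 72.0 kcal/mol for the barrier in electronic energy above the minimum at the reactant end of the path at B3LYP-D3(BJ)/def2-SVP in the gas phase was 20.4 kcal/mol too low.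

Beyond the top, the question is which of the two ring bonds of the leaving fragment opens next. The computed bond orders say that along the path C9-O8 lags behind N3-C9, and along the path C9-O8 changes before N3-C7. The state of all three bonds can be read off another point of the path: at 51% of the stretch of the path in which the bonds change the electronic energy at B3LYP-D3(BJ)/def2-SVP in the gas phase is 78.8 kcal/mol above the minimum at the reactant end of the path, with N3-C9 at 1.43 Å (bond order 0.90), C9-O8 at 1.89 Å (0.32), N3-C7 at 1.58 Å (0.69). Here the carbon-oxygen link and the nitrogen-carbon link to C7 deserve a look side by side. The forecast that C9-O8 would give way more reluctantly than N3-C7 does not hold.

Does the release of carbon dioxide come as a separate event? The blind forecast that the path would run in two stages does not hold: the path has a single stage. Concerning the sequence of the two bonds at N3: the forecast that N3-C7 would change before N3-C9 along the path does not hold: along the path N3-C9 changes before N3-C7.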